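The bonds to be made and broken stand in the drawing, `C1CCC[C:4]([CH3:9])([N+:3](=[O:7])[O-:2])CC1>>C1CCC[C:4](=[CH2:9])CC1.[N:3](=[O:7])[OH:2]`: H9-O2 forms, while H9-C9 and C4-N3 break. As drawn, from left to right, this step is a five-centre loss of nitrous acid from a nitroalkane.

The left side is one molecule, built on a seven-membered carbon ring. One ring carbon, C4, carries both a methyl group and a nitro group. The methyl carbon is C9, and H9 is one of its three hydrogens. The nitrogen of the nitro group is N3, drawn with a formal plus charge; O2 is the oxygen with the formal minus charge, and O7 is the group's other oxygen. Read along the bonds, H9, C9, C4, N3 and O2 are linked in that order, with the two carbons C9 and C4 as direct neighbours.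

The right side has two neutral molecules. One is methylenecycloheptane, a hydrocarbon in which C4-C9 rises to a double bond, with C9 as a methylene end outside the ring. The other is nitrous acid, which holds N3, O2 and O7, and in which the former H9 is now bonded to O2. C9 gives up a hydrogen and C4 gives up a nitrogen, and the hydrogen from C9 ends up on an oxygen of the departing group. Both formal charges of the nitro group are gone on this side.

A reaction energy here is the product side's energy less the reactant side's, taken between the separate, relaxed molecules of the two sides; the level is B3LYP-D3(BJ)/def2-SVP in the gas phase, for geometries and harmonic frequencies too; the class is one in which one molecule becomes two; each species counts as an ideal gas at 1 atm, 298.15 K; what is called the entropy term is minus the temperature times the change of entropy: plus where entropy is lost, minus where it is gained. A correction of -16.3 kcal/mol leads from this step's reaction energy of 28.6 kcal/mol in electronic energy to 12.3 kcal/mol in free energy. By itself the entropy term is -13.1 kcal/mol: each of the two products has translation and rotation of its own, where the one reactant had a single share; the remaining -3.2 kcal/mol of the correction comes from zero-point energy and thermal enthalpy. Whatever the class, over 8,900 computed steps in which one molecule becomes two, the largest with 27 non-hydrogen atoms, the corrections have -15.2 kcal/mol as their median, and four in five of them lie from -17.1 kcal/mol to -13.4 kcal/mol; a step of an unknown class can go by the rule by the count of molecules: take 15.2 kcal/mol off its electronic reaction energy, with a margin of 1.9 kcal/mol. The margin is too narrow for some kinds of splitting, though, which take off about 18 kcal/mol. For the 94 steps counted in this class alone the correction has a median of -16.6 kcal/mol and spans -17.7 kcal/mol to -15.7 kcal/mol in four cases of five; this step lies inside that range. With the class known, take 16.6 kcal/mol off a further step's electronic reaction energy to get the one in free energy, with a margin of 1.1 kcal/mol, that range's farthest reach from its median, which covers at least four in five of the counted steps; the two margins come from how far the corrections scatter; the error of the level itself is in neither. Worked on this step, the rule by the count of molecules gives 13.4 kcal/mol; the calculation has 12.3 kcal/mol; the two lie 1.1 kcal/mol apart, inside the count's margin of 1.9 kcal/mol. With the class known, 28.6 kcal/mol less 16.6 kcal/mol comes to 12.0 kcal/mol, which leaves 0.3 kcal/mol to the computed 12.3 kcal/mol, inside the class's margin of 1.1 kcal/mol; here the class's rule comes nearer.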